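`C[C:3](C)=[N+:7](CC#N)[B-:6](F)(F)[CH2:9][CH:4]=[CH2:5]>>C[C:3](C)([CH2:5][CH:4]=[CH2:9])[N:7](CC#N)[B:6](F)F`

`C[C:3](C)=[N+:7](C1CC1)[B-:6](F)(F)[CH2:9][CH:4]=[CH2:5]>>C[C:3](C)([CH2:5][CH:4]=[CH2:9])[N:7](C1CC1)[B:6](F)F`

The pair shown is made of two reactions of a single class: each time, from left to right as drawn, a transfer of the allyl group from boron to the imine carbon within the adduct of an allylborane with an imine, over a ring of six, giving an aminoborane.

The single change between the two structures is the group on N7: a cyanomethyl group in the cyanomethyl member, a cyclopropyl group in the cyclopropyl member. The left-hand side of each reaction is one molecule, the adduct, in which N7 bears a positive formal charge and a double bond to C3, while B6 bears a negative formal charge and an allyl group bonded through C9, with C4 and C5 doubly bonded. The right-hand side of each reaction is again one molecule, the aminoborane, in which those two formal charges are gone. In both members the right-hand side has a new bond, C5-C3, which the left-hand side lacks, and C9-B6 is lost. C4-C9 rises to a double bond, C5-C4 drops to a single bond, and N7-C3 drops to a single bond. On the right-hand side the allyl group is bonded to C3 through C5. On each side the changed group sits on N7, itself an atom whose bonds change, with C3 and B6 as the neighbours of N7.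

Two reaction energies within 1.0 kcal/mol of each other are too close to call; otherwise the more negative one is named as the lower; the four numbers rest on the structures optimised in the gas phase; neither the kind of energy nor the level changes: each number is an electronic reaction energy at B3LYP-D3(BJ)/def2-SVP; either member's reaction energy is a difference between the reactant and the product, each at its lowest located minimum: right-hand side less left-hand side.

The reaction energies in the gas phase are -16.2 kcal/mol (the cyanomethyl member) and -15.5 kcal/mol (the cyclopropyl member); with a difference of 0.7 kcal/mol no lower member is named.

In a conductor-like polarizable continuum model of acetonitrile the reaction energy of the cyanomethyl member is -10.4 kcal/mol and that of the cyclopropyl member -9.2 kcal/mol, so that the cyanomethyl member lies 1.2 kcal/mol lower.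

The difference, the cyclopropyl member's reaction energy less the cyanomethyl member's, is itself a reaction energy: that of a formal exchange, the cyclopropyl member's reaction run forwards and the cyanomethyl member's run backwards.

On going from the gas phase to the conductor-like model of acetonitrile the reaction energy of the cyanomethyl member shifts by +5.8 kcal/mol, the one of the cyclopropyl member by +6.3 kcal/mol: the difference goes from +0.7 kcal/mol to +1.2 kcal/mol, a change of 0.5 kcal/mol.

For 182 counted pairs from 134 reactions of the class, one reaction energy shifts by 5.5 kcal/mol and a pair's difference by 0.6 kcal/mol (median sizes); in eight pairs out of ten the difference changes by 1.2 kcal/mol at most; a lower member can be named in the gas phase in 102 pairs: in the conductor-like model of acetonitrile the same member is lower in 86, the other in none, and the call is too close in 16; this pair is one of the pairs counted for the class.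

Given a further pair from this class, the difference in the gas phase is kept as the estimate in the conductor-like model of acetonitrile, with 1.2 kcal/mol either way covering eight cases out of ten; in 86 of the 102 ranked pairs the lower member stays the same; for a single reaction energy the median shift is 5.5 kcal/mol: at least twice a difference's 0.6 kcal/mol; the counts compare one setting with the other and give no verdict on the continuum model.

Carried over unchanged, this pair's difference would be off by 0.5 kcal/mol, within the 1.2 kcal/mol allowed; in the gas phase no lower member can be named, while in the conductor-like model of acetonitrile the cyanomethyl member lies lower.

How often such an estimate holds was counted on some computed cases of the class; for further cases it may hold less often.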